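The forecaster pictured two reactive ends finding each other in this reaction: `O=C1CC[N+:5](=[CH2:7])[N-:4]1.C/[CH:9]=[CH:3]\OC(F)(F)F>>C[C@H:9]1[CH2:7][N:5]2CCC(=O)[N:4]2[C@H:3]1OC(F)(F)F`. As drawn, from left to right, this step is a 1,3-dipolar cycloaddition of an azomethine imine to an alkene. Partner A is `[CH2:7]=[N+:5]1CCC(=O)[N-:4]1`, which bears N4, N5 and C7, and partner B is `C/[CH:9]=[CH:3]\OC(F)(F)F`, which bears C3 and C9.

The drawing settles what must change. Partner A carries a five-membered ring that holds a carbonyl group and both nitrogens. N5 bears the positive charge and the methylene end C7, and N4 bears the negative charge. In partner B, C9 bears a methyl group and C3 bears a trifluoromethoxy group. Two bonds form, C7-C9 and N4-C3. The double bond C7-N5 drops to a single bond, and the double bond C9-C3 drops to a single bond.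

What should the two new bonds look like at the transition state? The forecaster reasoned that the alkene would be nucleophilic at the carbon remote from oxygen, C9. It reasoned that the acylated nitrogen would reinforce the positive character of the methylene end C7. The forecaster expected C7-C9 to be the short contact. N4-C3 should be considerably longer, since it would join the anionic nitrogen to the carbon bearing oxygen. The forecaster argued that the trifluoromethyl group would pull density from the ether oxygen and weaken its donation into the alkene; that weaker donation should keep the two lengths from diverging further.

How high should the climb be? The forecaster judged cyclic dipoles of this type reactive. It reasoned that the weaker donation would still push the barrier up somewhat against a partner richer in electrons.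

What look should the transition state have? The forecaster expected an early one. It inferred this from two new bonds that should still be long against their final single-bond lengths, and from fragments that should be only mildly deformed.

Now the calculation. The path has a single stage, and its saddle point has a single imaginary frequency of 368i cm-1.

How long are the two contacts at that saddle point? The optimised structure has C7-C9 measuring 2.15 Å at the transition state. The forecast of 2.15 Å for C7-C9 was exactly right, which counts as a hit. For the bond from nitrogen to the oxygen-bearing carbon, the geometry has N4-C3 measuring 2.31 Å. The forecast of 2.45 Å for N4-C3 was 0.14 Å too long, which counts as a hit. The path then ends with C7-C9 measuring 1.54 Å at the product end of the path and N4-C3 measuring 1.43 Å. Turning to the motion across the saddle point, of the stretching of the two forming bonds in the imaginary mode, C7-C9 makes up 75%.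

How far have the bonds come at that point? Charges are IAO charges and bond orders are Wiberg bond orders in the IAO basis, at B3LYP-D3(BJ)/def2-SVP. The forming pair shows C7-C9 with a bond order of 0.39 at the transition state and N4-C3 with a bond order of 0.26. The two bonds drawn double in the reactants show C7-N5 with a bond order of 1.37 and C9-C3 with a bond order of 1.47. C7-C9 has covered 40% of the way to its product bond order, and N4-C3 has covered 25% of the way to its product bond order. The two forming bonds have made 32% of their change in bond order on average. As for the look of the saddle point, the blind forecast that the transition state would be early holds: this is an early transition state.

Energies come next. The setting, unless another is named: electronic energy, ωB97M-V/def2-TZVP//B3LYP-D3(BJ)/def2-SVP, the gas phase, with a barrier measured from the separated molecules.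

Which way does charge move between the partners? The frontier orbitals in question are the HOMO of partner B at -7.0 eV at B3LYP-D3(BJ)/def2-SVP and the LUMO of partner A at -1.7 eV at B3LYP-D3(BJ)/def2-SVP. The gap from the HOMO of partner B to the LUMO of partner A at B3LYP-D3(BJ)/def2-SVP, 5.3 eV, is smaller than the gap from the HOMO of partner A to the LUMO of partner B at B3LYP-D3(BJ)/def2-SVP, 6.4 eV. At the saddle point, partner B has given up 0.05 e of charge at the transition state, and partner A has taken up 0.05 e of charge at the transition state.

What does it cost to bring the partners into this shape? The electronic distortion energy of partner B at B3LYP-D3(BJ)/def2-SVP in the gas phase, 10.3 kcal/mol, is smaller than that of partner A, 13.4 kcal/mol. The 13.4 kcal/mol of electronic energy to distort partner A, the 10.3 kcal/mol of electronic energy to distort partner B and the electronic interaction energy of -17.4 kcal/mol between them add up to the barrier of 6.3 kcal/mol in electronic energy above the separated molecules at B3LYP-D3(BJ)/def2-SVP in the gas phase.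

The step as a whole comes to a reaction energy of -47.3 kcal/mol at ωB97M-V/def2-TZVP//B3LYP-D3(BJ)/def2-SVP in the gas phase, in electronic energy, between the separate, relaxed molecules of the two sides.

That leaves the height of the climb. The calculation gives a barrier of 12.0 kcal/mol at ωB97M-V/def2-TZVP//B3LYP-D3(BJ)/def2-SVP in the gas phase, in electronic energy, above the separated molecules. The blind forecast of 14.0 kcal/mol for the barrier in electronic energy above the separated molecules at ωB97M-V/def2-TZVP//B3LYP-D3(BJ)/def2-SVP in the gas phase was 2.0 kcal/mol too high, which counts as a hit.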